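`FC(F)(F)[C:2]([CH:3]=[CH2:6])=[CH2:4].COC(=O)[CH:1]=[CH2:5]`

I start with the ring. Six atoms carry all the change: C1, C5, C6, C3, C2, C4. At the saddle point these reacting atoms form a ring of six, endo, with the diene part s-cis.

Now the molecules. The diene is `FC(F)(F)[C:2]([CH:3]=[CH2:6])=[CH2:4]`. C2 bears the trifluoromethyl group. C4 and C6 are its methylene ends. The other molecule is `COC(=O)[CH:1]=[CH2:5]`. C1 bears the ester group, and C5 is its methylene end. The product is `COC(=O)[C@@H:1]1[CH2:4][C:2](C(F)(F)F)=[CH:3][CH2:6][CH2:5]1`.

I go through the bonds one at a time. C6-C5 forms. C4-C1 forms. That makes two new bonds. C6-C3 drops to a single bond. C2-C4 drops to a single bond. C5-C1 drops to a single bond. C3-C2 rises to a double bond. In the product the ester-bearing carbon is joined to C4, and C4 is joined to the carbon with the trifluoromethyl group. The step is clear to me.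

The saddle point and the minima on both sides were optimised at B3LYP-D3(BJ)/def2-SVP. Every other level is a single point on those geometries.

What is open? How high is the barrier at the level of the geometries? What does each other level say of the same step? How many kcal/mol lie between one level's number and another's? How much of the barrier belongs to the dispersion term?

I need a convention before any energy: energies are given in electronic energy at B3LYP-D3(BJ)/def2-SVP in the gas phase, unless something else is named, and a barrier is counted from the separated molecules.

Barriers come next, one level after another. For the climb to this saddle point, on the geometries optimised at B3LYP-D3(BJ)/def2-SVP, the saddle point's and those of the minima on both sides, the barrier in electronic energy above the separated molecules in the gas phase comes to 7.1 kcal/mol at B3LYP-D3(BJ)/def2-SVP, 17.5 kcal/mol at B3LYP/def2-SVP, 5.7 kcal/mol at PBE0-D3(BJ)/def2-SVP, 11.7 kcal/mol at ωB97X-D/def2-SVP and 16.0 kcal/mol at ωB97X-D/def2-TZVP.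

Reaction energies get their own pass. At the geometry's own level I find a reaction energy of -50.7 kcal/mol in electronic energy between the separate, relaxed molecules of the two sides at B3LYP-D3(BJ)/def2-SVP in the gas phase. With the dispersion term left off, the calculation has a reaction energy of -42.9 kcal/mol in electronic energy between the separate, relaxed molecules of the two sides at B3LYP/def2-SVP//B3LYP-D3(BJ)/def2-SVP in the gas phase. Next stands a reaction energy of -61.2 kcal/mol in electronic energy between the separate, relaxed molecules of the two sides at PBE0-D3(BJ)/def2-SVP//B3LYP-D3(BJ)/def2-SVP in the gas phase. Then comes a reaction energy of -58.4 kcal/mol in electronic energy between the separate, relaxed molecules of the two sides at ωB97X-D/def2-SVP//B3LYP-D3(BJ)/def2-SVP in the gas phase. The list closes with a reaction energy of -50.4 kcal/mol in electronic energy between the separate, relaxed molecules of the two sides at ωB97X-D/def2-TZVP//B3LYP-D3(BJ)/def2-SVP in the gas phase.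

Now the shifts of the barrier against the geometry's own level, in the same order. On the dispersion term, at B3LYP-D3(BJ)/def2-SVP, in electronic energy, the D3(BJ) dispersion term lowers the barrier, counted from the separated molecules, by 10.4 kcal/mol. Then, going from B3LYP-D3(BJ)/def2-SVP to PBE0-D3(BJ)/def2-SVP//B3LYP-D3(BJ)/def2-SVP, in electronic energy in the gas phase, lowers the barrier, counted from the separated molecules, by 1.4 kcal/mol. Next, going from B3LYP-D3(BJ)/def2-SVP to ωB97X-D/def2-SVP//B3LYP-D3(BJ)/def2-SVP, in electronic energy in the gas phase, raises the barrier, counted from the separated molecules, by 4.6 kcal/mol. And finally, going from B3LYP-D3(BJ)/def2-SVP to ωB97X-D/def2-TZVP//B3LYP-D3(BJ)/def2-SVP, in electronic energy in the gas phase, raises the barrier, counted from the separated molecules, by 8.9 kcal/mol.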